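How far along its path does the saddle point of this step lie, and where does that stand among the steps of its class?

Let us begin with what the drawing offers, the groups on and next to the reacting atoms: `COc1ccc([C:1](=[O:7])[CH:2]=[C:3]=[O:5])cc1.[CH:9]#[CH:4]>>COc1ccc(-[c:1]2[o:7][cH:9][cH:4][c:3](=[O:5])[cH:2]2)cc1`. As drawn, from left to right, this step is a [4+2] cycloaddition of an alpha-oxoketene with an alkyne to a 4H-pyran-4-one.

Take the alpha-oxoketene atom by atom. C1 carries the carbonyl oxygen O7, and it also carries a benzene ring with a methoxy group para to the point of attachment. That aryl group is therefore on the same carbon as O7, one of the atoms that takes a new bond, while the methoxy group stands at the opposite end of the benzene ring. C2 bears one hydrogen and links C1 to C3. C3 is the ketene carbon: it has no hydrogen, and O5 is doubly bonded to it. Read as a chain, O7, C1, C2 and C3 make a unit of four atoms, with an oxygen at one end and a carbon at the other.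

The partner is acetylene itself. C9 and C4 are joined by a triple bond, and each bears a single hydrogen. Neither alkyne carbon has any other substituent, and the two are alike as drawn. Every group beyond hydrogen in this step comes in on the ketene side.

Now the bonds. Two bonds form. O7-C9 is a new bond, from the carbonyl oxygen to one alkyne carbon, and C3-C4 is a new bond, from the ketene carbon to the other alkyne carbon. One of the two is thus a carbon-oxygen bond and the other a carbon-carbon bond. No bond of the drawing breaks outright; the remaining changes are changes of order along the chain. O7-C1, a double bond in the reactant, drops to a single bond. C1-C2 rises to a double bond. C2-C3 drops to a single bond. C9-C4 goes from a triple bond to a double bond.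

The product has a six-membered ring, made up of C1, O7, C9, C4, C3 and C2 in that order. O7 is the ring oxygen, between C1 and C9. C1 still carries the aryl group, and C2, C4 and C9 each carry one hydrogen. C3 stands across the ring from O7 and bears O5 as its carbonyl oxygen.

At B3LYP-D3(BJ)/def2-SVP in the gas phase: electronic energies, counted from the complex of the two partners; a bond's progress is the share made of its change in Wiberg bond order between the path's two ends. This step's barrier is 20.6 kcal/mol and its reaction energy -58.4 kcal/mol. The saddle point in numbers: O7-C9 2.17 Å (bond order 0.20) and C3-C4 2.09 Å (bond order 0.32). The 244 steps of its class, computed alike, have a median of 24% for how far the two forming bonds have come at the saddle point, and eight of ten lie between 15% and 27%; here it is 24% on the mean: this step lies inside that span. Cut in two at their median reaction energy, -58.4 kcal/mol, these steps part so: the more downhill half has its saddle points at a median of 23%, the other half at 25%: in this class the bonds have come less far at the saddle points of the more downhill steps; this step is of the more downhill half. Over 154 classes computed alike the classes' saddle points lie at a median of 26% in the most downhill third of the classes, by their median reaction energies (-108.0 kcal/mol to -35.0 kcal/mol), of 39% in the middle third and of 51% in the third at the uphill end (-10.0 kcal/mol to +38.3 kcal/mol); this step's class, at -58.4 kcal/mol, stands in the first third; for related steps textbooks know this direction, the more downhill the earlier the saddle point, as the Hammond postulate. Of every 100 steps of this step's class 0 have the bond in O7-C9's place further along at the saddle point, 67 the one in C3-C4's place, and in 33 the two are level or no call can be made; for this step no call can be made. Eight of ten or more of the steps of this step's class keep within 9 points of its median; allow for as much on a next step of the class; less far the more downhill that next step is.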